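`C=CC[N+:4](=[CH2:5])[O-:7].C/[CH:3]=[CH:9]/C>>C=CC[N:4]1[CH2:5][C@@H:3](C)[C@H:9](C)[O:7]1`

`C=CC[N+:4](=[CH2:5])[O-:7].C/[CH:3]=[CH:9]/C(F)(F)F>>C=CC[N:4]1[CH2:5][C@@H:3](C)[C@H:9](C(F)(F)F)[O:7]1`

The two reactions shown share their class: either one, taken from left to right as drawn, is a 1,3-dipolar cycloaddition of a nitrone to an alkene.

The single change between the two structures lies on C9: the methyl member carries a methyl group there, the trifluoromethyl member a trifluoromethyl group. On the left-hand side of each reaction stand two separate molecules. One is the same nitrone in both members, with an allyl group on N4, and with N4 formally positive, doubly bonded to the methylene carbon C5 and singly bonded to the formally negative O7. The other is an open-chain alkene with a double bond between C3 and C9, each of these two carbons bearing one substituent. On the right-hand side of each reaction stands a single uncharged molecule, built around a five-membered ring of N4, C5, C3, C9 and O7. That ring holds two bonds absent from the left-hand side: C5-C3 forms, joining the methylene end of the nitrone to the alkene, and O7-C9 forms, joining the oxygen to the other alkene carbon. C5-N4 drops to a single bond, and C3-C9 drops to a single bond. The changed group stands directly on an atom whose bonds change: on the left-hand side C9 is an alkene carbon, and on the right-hand side C9 is the ring carbon bonded to O7.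

Structures are not part of the comparison: reactants and products are the gas-phase ones in both media; either member's reaction energy is a difference between the separate, relaxed molecules of the two sides: right-hand side less left-hand side; the reaction energies compared are electronic ones, from the single level B3LYP-D3(BJ)/def2-SVP; lower means more negative or less positive, and a lower member is named only where the two differ by more than 1.0 kcal/mol.

The reaction energies in the gas phase are -31.8 kcal/mol (the methyl member) and -32.9 kcal/mol (the trifluoromethyl member); the two differ by 1.1 kcal/mol, with the trifluoromethyl member the lower.

For the reaction energy in a conductor-like polarizable continuum model of acetonitrile the calculation returns -29.1 kcal/mol for the methyl member and -29.1 kcal/mol for the trifluoromethyl member, one and the same value to the tenth: no lower member is named.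

The trifluoromethyl member's reaction energy less the methyl member's equals the energy of an exchange on paper, in which the trifluoromethyl member's reaction runs forwards and the methyl member's backwards.

Putting the conductor-like model of acetonitrile in place of the gas phase shifts the methyl member's reaction energy by +2.7 kcal/mol and the trifluoromethyl member's by +3.8 kcal/mol; with its sign, the difference is -1.1 kcal/mol before and 0.0 kcal/mol after the change, 1.1 kcal/mol apart.

Within the class (286 counted pairs from 353 reactions), by size, reaction energies shift by 3.9 kcal/mol in the median and differences change by 0.7 kcal/mol; eight in ten differences change by no more than 1.4 kcal/mol; a lower member is named in the gas phase in 195 pairs; in the conductor-like model of acetonitrile that member stays lower in 161, gives way in none, and the call is too close in 34; that count includes this pair.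

On a further pair from this class, take the difference as it stands in the gas phase and use that value in the conductor-like model of acetonitrile: eight pairs out of ten stay within 1.4 kcal/mol; in 161 of the 195 ranked pairs the lower member stays the same; for a single reaction energy the median shift is 3.9 kcal/mol, two times the difference's 0.7 kcal/mol or more; the counts compare one setting with the other and give no verdict on the continuum model.

This pair's own difference changes by 1.1 kcal/mol between the two settings, within the rule's 1.4 kcal/mol; in the gas phase the lower reaction energy belongs to the trifluoromethyl member; in the conductor-like model of acetonitrile the call is too close.

How often such an estimate holds was counted on some computed cases of the class; for further cases it may hold less often.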